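Bonds to make and break in `CCOC(=O)/[CH:4]=[CH:2]/[CH2:1][N:3]=[N+:6]=[N-:9]>>CCOC(=O)[C@H:4]([CH:2]=[CH2:1])[N:9]=[N+:6]=[N-:3]`: N9-C4 has to form and N3-C1 has to break. As drawn, from left to right, this step is a [3,3]-sigmatropic shift of an allylic azide (Winstein rearrangement). The reactant is an ethyl ester whose carbonyl carbon is attached to C4. C4 and C2 each carry one hydrogen and share a carbon-carbon double bond, drawn trans. C2 is bonded to C1, a methylene carbon, and C1 carries the azide group through N3. The azide runs N3, N6, N9: N6 is the central nitrogen with a formal plus charge, and N9 is the terminal nitrogen with a formal minus charge. Six atoms take part, an open chain as drawn: C4, C2, C1, N3, N6, N9. The new N9-C4 bond joins the two ends of that chain, and N3-C1 is lost. Along the three carbons, C1-C2 rises to a double bond and C2-C4 drops to a single bond. The azide group is drawn with two nitrogen-nitrogen double bonds on both sides of the arrow, with N6 central each time; the difference lies in which end is bonded to carbon. The ethyl ester group has no bond on the list of changes. New in the product: C4 is a stereocentre, drawn as one enantiomer, bearing the azide group through N9 beside the ester group and a vinyl group made of C2 and C1, and N3 is the terminal nitrogen with the formal minus charge. Counted from the reactant at its lowest located minimum: electronic energies, gas phase, geometries from B3LYP-D3(BJ)/def2-SVP throughout. At B3LYP-D3(BJ)/def2-SVP this step's barrier is 27.4 kcal/mol, at ωB97M-V/def2-TZVP 29.7 kcal/mol: a move by +2.3 kcal/mol. The 46 steps of its class computed alike show +2.6 kcal/mol in the median for that change, eight of ten between +2.3 kcal/mol and +3.3 kcal/mol: this step lies at the lower edge of that span. In eight of ten or more of these steps the class's median, added to the barrier at B3LYP-D3(BJ)/def2-SVP, gave the barrier at ωB97M-V/def2-TZVP to within 0.7 kcal/mol: on a next step of the class computed alike allow for that much. On this step itself 27.4 kcal/mol with the median added gives 30.0 kcal/mol, 0.3 kcal/mol from the 29.7 kcal/mol at ωB97M-V/def2-TZVP: within that allowance; with nothing added the two barriers lie 2.3 kcal/mol apart; this step is itself among the 46 steps counted.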